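Which groups sit on the reacting atoms, and what must be known about them before any number is trusted? The drawn reaction is `N#CC[N+:3]([B-:6](Cl)(Cl)[CH2:8][CH:9]=[CH2:7])=[CH2:1]>>N#CC[N:3]([B:6](Cl)Cl)[CH2:1][CH2:7][CH:9]=[CH2:8]`. On the left, N3 carries a formal plus charge and a cyanomethyl group, and it is doubly bonded to the methylene carbon C1. It is also bonded to B6, which carries a formal minus charge, two chlorines and an allyl chain running from C8 through C9 to C7. On the right, C1 is bonded to C7, B6 keeps its two chlorines and its bond to N3, and C8 is a methylene end.

As drawn, from left to right, this step is a transfer of the allyl group from boron to the imine carbon within the adduct of an allylborane with an imine, over a ring of six, giving an aminoborane. Reading the two sides against each other, C7-C1 forms and C8-B6 breaks. C9-C8 rises to a double bond, while C7-C9 and N3-C1 each drop to a single bond.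

The saddle point and the minima on both sides were optimised at B3LYP-D3(BJ)/def2-SVP in the gas phase. At the saddle point the reacting atoms form a ring of six atoms, in a chair. A sceptic now has to ask two things. How high is the barrier at the level of those structures? And what number does each other level give for the same saddle point?

Unless something else is named, an energy here is an electronic energy at B3LYP-D3(BJ)/def2-SVP in the gas phase and a barrier is counted from the reactant at its lowest located minimum. The calculation gives the step a 2.9 kcal/mol barrier above the reactant at its lowest located minimum, in electronic energy at B3LYP-D3(BJ)/def2-SVP in the gas phase. What does a single point with another basis set bring? The step then has a 4.6 kcal/mol barrier above the reactant at its lowest located minimum, in electronic energy at B3LYP-D3(BJ)/def2-TZVP//B3LYP-D3(BJ)/def2-SVP in the gas phase. And with another functional and basis set? Here the step has a 3.9 kcal/mol barrier above the reactant at its lowest located minimum, in electronic energy at M06-2X/6-31G(d)//B3LYP-D3(BJ)/def2-SVP in the gas phase. A third functional remains to be tested, with two basis sets. One of them brings a 5.0 kcal/mol barrier above the reactant at its lowest located minimum, in electronic energy at ωB97X-D/def2-SVP//B3LYP-D3(BJ)/def2-SVP in the gas phase. The other brings a 6.0 kcal/mol barrier above the reactant at its lowest located minimum, in electronic energy at ωB97X-D/6-311+G(d,p)//B3LYP-D3(BJ)/def2-SVP in the gas phase.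

What of the product end of the path, taken through the levels in the same order? The structures as optimised have a reaction energy of -24.8 kcal/mol between the reactant and the product, each at its lowest located minimum, in electronic energy at B3LYP-D3(BJ)/def2-SVP in the gas phase. Next comes a reaction energy of -22.8 kcal/mol between the reactant and the product, each at its lowest located minimum, in electronic energy at B3LYP-D3(BJ)/def2-TZVP//B3LYP-D3(BJ)/def2-SVP in the gas phase. Then there is a reaction energy of -23.9 kcal/mol between the reactant and the product, each at its lowest located minimum, in electronic energy at M06-2X/6-31G(d)//B3LYP-D3(BJ)/def2-SVP in the gas phase. The step also has a reaction energy of -26.7 kcal/mol between the reactant and the product, each at its lowest located minimum, in electronic energy at ωB97X-D/def2-SVP//B3LYP-D3(BJ)/def2-SVP in the gas phase. The remaining value is a reaction energy of -24.3 kcal/mol between the reactant and the product, each at its lowest located minimum, in electronic energy at ωB97X-D/6-311+G(d,p)//B3LYP-D3(BJ)/def2-SVP in the gas phase.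

One question is left: how far does each barrier stand from the one at the level of the geometry? Taking the levels in the same order, set against B3LYP-D3(BJ)/def2-SVP, B3LYP-D3(BJ)/def2-TZVP//B3LYP-D3(BJ)/def2-SVP raises the barrier, counted from the reactant at its lowest located minimum, by 1.7 kcal/mol; both barriers are in electronic energy in the gas phase. Next, set against B3LYP-D3(BJ)/def2-SVP, M06-2X/6-31G(d)//B3LYP-D3(BJ)/def2-SVP moves the barrier, counted from the reactant at its lowest located minimum, by 1.0 kcal/mol: the two values count as about the same; both barriers are in electronic energy in the gas phase. Then, set against B3LYP-D3(BJ)/def2-SVP, ωB97X-D/def2-SVP//B3LYP-D3(BJ)/def2-SVP raises the barrier, counted from the reactant at its lowest located minimum, by 2.1 kcal/mol; both barriers are in electronic energy in the gas phase. Finally, set against B3LYP-D3(BJ)/def2-SVP, ωB97X-D/6-311+G(d,p)//B3LYP-D3(BJ)/def2-SVP raises the barrier, counted from the reactant at its lowest located minimum, by 3.1 kcal/mol; both barriers are in electronic energy in the gas phase.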